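`C[N+:4]([B-:9](F)(F)[CH2:6][C:7](c1cccc(C#N)c1)=[CH2:2])=[CH2:3]`

Both reactions share one frame: N4 carries a methyl group and a double bond to C3, and is joined to B9, which holds two fluorines and the methylene carbon C6; C6 is bonded to C7, and C7 has a double bond to the methylene end C2. Drawn for the 3-cyanophenyl member, the reaction is `C[N+:4]([B-:9](F)(F)[CH2:6][C:7](c1cccc(C#N)c1)=[CH2:2])=[CH2:3]>>C[N:4]([B:9](F)F)[CH2:3][CH2:2][C:7](c1cccc(C#N)c1)=[CH2:6]`. Read from the drawing, C2-C3 forms and C6-B9 breaks in the same step, C7-C6 rises to a double bond, C2-C7 drops to a single bond, and N4-C3 drops to a single bond.

For the 4-chlorophenyl member the reactant is `[CH2:2]=[C:7]([CH2:6][B-:9](F)(F)[N+:4](=[CH2:3])C)c1ccc(Cl)cc1`. One thing differs: the group on C7, 3-cyanophenyl in one member and 4-chlorophenyl in the other. No bond to C7 forms or breaks as drawn, yet C7 stands next to C2 and C6, the atoms that carry the forming and the breaking bond.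

A change placed there leaves three things open. Does the barrier respond to it? Does it touch one of the two bonds and spare the other? And does the step end at a different energy?

The barrier has to come first, and it needs a stated footing. The level is ωB97M-V/def2-TZVP//B3LYP-D3(BJ)/def2-SVP in the gas phase, the energies are given in electronic energy and a barrier is counted from the reactant at its lowest located minimum, unless something else is named. Between the two members, going from the 3-cyanophenyl member to the 4-chlorophenyl member lowers the barrier in electronic energy above the reactant at its lowest located minimum at ωB97M-V/def2-TZVP//B3LYP-D3(BJ)/def2-SVP in the gas phase by 2.1 kcal/mol, from 8.9 kcal/mol to 6.8 kcal/mol.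

A number for the barrier still says nothing about the saddle point itself, and that has to be looked at member by member. In each member the reacting atoms form a ring of six atoms, in the chair shape. The bonds come next, and for them a yardstick is needed: by bond order is meant the Wiberg bond order in the IAO basis, at B3LYP-D3(BJ)/def2-SVP. C2 belongs to the bond that forms and C6 to the one that breaks, and both atoms flank the changed position. Which of C2-C3 and C6-B9 has moved further in the 3-cyanophenyl member? At the transition state of the 3-cyanophenyl member, C6-B9 is less advanced than C2-C3. And in the 4-chlorophenyl member? At the transition state of the 4-chlorophenyl member, C2-C3 is further along than C6-B9.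

How much of its change has each bond made, and how evenly do the bonds move? The two members are about the same in the mean share of their change in bond order that the two forming and breaking bonds have made, the share of its change in bond order that C2-C3 has made, the share of its change in bond order that C6-B9 has made and the synchronicity, all at the transition state. Where on the path does the saddle point lie? The transition state is early in both members.

That leaves the end of the step, the third open point. In the calculation, the reaction energy in electronic energy between the reactant and the product, each at its lowest located minimum at ωB97M-V/def2-TZVP//B3LYP-D3(BJ)/def2-SVP in the gas phase for the 3-cyanophenyl member, -23.8 kcal/mol, is higher than that for the 4-chlorophenyl member, -25.2 kcal/mol.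

One question remains: how far does the effect on the barrier hang on the method? The barrier in electronic energy above the reactant at its lowest located minimum at B3LYP-D3(BJ)/def2-SVP in the gas phase for the 4-chlorophenyl member, 3.4 kcal/mol, is lower than that for the 3-cyanophenyl member, 4.7 kcal/mol.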